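`C[C:8](=[O:9])[O:5][C@H:4](c1cccc(F)c1)[CH3:7]`

Notes for later, read straight off the drawing. C4 is a benzylic carbon: it carries the ester oxygen O5, a phenyl ring with fluorine meta to C4, one hydrogen and the methyl carbon C7. C7 sits next to C4 and bears three hydrogens, H7 among them. Across O5 stands the carbonyl carbon C8, with its doubly bonded oxygen O9 and a methyl group. The reaction as drawn: `C[C:8](=[O:9])[O:5][C@H:4](c1cccc(F)c1)[CH3:7]>>C[C:8]([OH:9])=[O:5].Fc1cccc([CH:4]=[CH2:7])c1`. As drawn, from left to right, this step is an ester pyrolysis (syn elimination of an acid from a carboxylic or carbonic ester).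

One molecule goes in: `C[C:8](=[O:9])[O:5][C@@H:4]([CH3:7])c1cccc(F)c1`, the acetate ester of a secondary benzylic alcohol, with C4 a stereocentre as drawn. Two come out: acetic acid, `CC(=O)O`, and a fluorinated styrene, `C=Cc1cccc(F)c1`.

Now the bonds. H7 changes partner, from carbon to oxygen: H7-C7 breaks and H7-O9 forms. C4-O5 breaks as well, and that parts the molecule into its two products. The remaining changes are changes of order. C7-C4 rises to a double bond. O5-C8 rises to a double bond. C8-O9 drops to a single bond. At the saddle point the reacting atoms H7, C7, C4, O5, C8 and O9 form a ring of six atoms.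

The new carbon-carbon double bond makes a vinyl group on the ring: C4 now bears one hydrogen and the aryl ring, C7 two hydrogens. The new acid has O9 bearing the former H7 and O5 as its carbonyl oxygen. The fluorine, the ring itself and the methyl group on C8 keep the bonds they had as drawn.

On geometries from B3LYP-D3(BJ)/def2-SVP throughout: electronic energies in the gas phase, with barriers from the reactant at its lowest located minimum. 43.8 kcal/mol at B3LYP-D3(BJ)/def2-SVP, 42.4 kcal/mol at B3LYP-D3(BJ)/def2-TZVP: this step's barrier moves by -1.4 kcal/mol between the two. Among the 151 steps of its class computed alike the median move is -1.1 kcal/mol; between -1.7 kcal/mol and 0.0 kcal/mol lie eight of ten: this step lies inside that span. The barrier at B3LYP-D3(BJ)/def2-SVP with the class's median added came within 1.1 kcal/mol of the barrier at B3LYP-D3(BJ)/def2-TZVP in eight of ten or more of these steps: allow for as much on a next step of the class. For this step too the sum came within the allowance: 42.7 kcal/mol, 0.3 kcal/mol from its barrier at B3LYP-D3(BJ)/def2-TZVP; taken as it is, the barrier at B3LYP-D3(BJ)/def2-SVP misses that at B3LYP-D3(BJ)/def2-TZVP by 1.4 kcal/mol; this step is itself among the 151 steps counted. On the same geometries the more reliable ωB97M-V/def2-TZVP gives this step a barrier of 50.0 kcal/mol.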